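The question is what the barrier of the step `COC(=O)[N:7]=[N+:1]=[N-:8].C/[CH:5]=[CH:9]/C1OCCO1>>COC(=O)[N:7]1[N:1]=[N:8][C@@H:5](C)[C@@H:9]1C1OCCO1` comes to, and how that number depends on the level of theory and the medium.

On the azide side, N7 carries the ester group and is joined to N1, which is joined in turn to the terminal N8. On the alkene side, C5 carries a methyl group, while C9 carries the acetal carbon of a five-membered ring holding two oxygen atoms. C5 and C9 share the double bond, with their substituents trans across it. Reading the product, two bonds form, N7-C9 and N8-C5, and they close a ring of five atoms: N7, N1, N8, C5 and C9. In that ring C9-C5 drops to a single bond, and N7-N1 drops to a single bond. The step drawn here, read from left to right, is a 1,3-dipolar cycloaddition of an azide to an alkene.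

The forecaster reasoned that the ester group withdrew electron density from the azide and lowered its empty frontier orbital. The forecaster expected the alkene to act as the electron donor through its alkyl group and, mistakenly, through its oxygen-bearing carbon, a saturated acetal carbon that in fact withdraws electrons inductively. In the forecaster's view, that pairing should bring the frontier orbitals closer and should cut the barrier. The forecaster thought that the two substituents on the alkene would add some cost. It concluded that the barrier would lie somewhat below that of an unactivated azide and alkene. For the reaction energy, the forecaster argued that trading two pi bonds for two sigma bonds in a five-membered ring would release a great deal of energy. It expected the ring substituents to reduce that gain slightly.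

To put numbers on this, unless something else is named, an energy here is an electronic energy at ωB97M-V/def2-TZVP on geometries from B3LYP-D3(BJ)/def2-SVP in the gas phase and a barrier is counted from the separated molecules. The calculation finds a barrier that comes to 21.1 kcal/mol above the separated molecules, in electronic energy at ωB97M-V/def2-TZVP//B3LYP-D3(BJ)/def2-SVP in the gas phase. The blind forecast of 19.0 kcal/mol for the barrier in electronic energy above the separated molecules at ωB97M-V/def2-TZVP//B3LYP-D3(BJ)/def2-SVP in the gas phase turned out 2.1 kcal/mol too low.

The other levels come next. On the geometries optimised at B3LYP-D3(BJ)/def2-SVP, the saddle point's and those of the minima on both sides, the barrier in electronic energy above the separated molecules in the gas phase comes to 13.2 kcal/mol at B3LYP-D3(BJ)/def2-SVP, 12.1 kcal/mol at B3LYP-D3(BJ)/6-31G(d), 19.8 kcal/mol at M06-2X/6-311+G(d,p), 13.9 kcal/mol at PBE0-D3(BJ)/def2-SVP and 21.1 kcal/mol at ωB97M-V/def2-TZVP. Going through them one at a time, set against B3LYP-D3(BJ)/def2-SVP, B3LYP-D3(BJ)/6-31G(d)//B3LYP-D3(BJ)/def2-SVP lowers the barrier, counted from the separated molecules, by 1.1 kcal/mol; both barriers are in electronic energy in the gas phase. Next, set against B3LYP-D3(BJ)/def2-SVP, M06-2X/6-311+G(d,p)//B3LYP-D3(BJ)/def2-SVP raises the barrier, counted from the separated molecules, by 6.6 kcal/mol; both barriers are in electronic energy in the gas phase. Finally, set against B3LYP-D3(BJ)/def2-SVP, PBE0-D3(BJ)/def2-SVP//B3LYP-D3(BJ)/def2-SVP moves the barrier, counted from the separated molecules, by 0.7 kcal/mol: the two values count as about the same; both barriers are in electronic energy in the gas phase.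

The medium remains, with two solvents, each entering through two continuum models. At B3LYP-D3(BJ)/def2-SVP, in electronic energy, a conductor-like polarizable continuum model of acetonitrile in place of the gas phase raises the barrier, counted from the separated molecules, by 1.9 kcal/mol. With the second model of that solvent, at B3LYP-D3(BJ)/def2-SVP, in electronic energy, the SMD (solvation model based on density) continuum model of acetonitrile in place of the gas phase moves the barrier, counted from the separated molecules, by 0.5 kcal/mol: the two values count as about the same. For the other solvent, at B3LYP-D3(BJ)/def2-SVP, in electronic energy, a conductor-like polarizable continuum model of toluene in place of the gas phase raises the barrier, counted from the separated molecules, by 1.1 kcal/mol. Its second model completes the series: at B3LYP-D3(BJ)/def2-SVP, in electronic energy, the SMD (solvation model based on density) continuum model of toluene in place of the gas phase moves the barrier, counted from the separated molecules, by 0.0 kcal/mol: the two values count as about the same.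

The step leads to the triazoline ring drawn in the product. The path ends with a reaction energy of -28.0 kcal/mol between the minima at the two ends of the path, in electronic energy at ωB97M-V/def2-TZVP//B3LYP-D3(BJ)/def2-SVP in the gas phase. The geometry's own level returns a reaction energy of -22.3 kcal/mol between the minima at the two ends of the path, in electronic energy at B3LYP-D3(BJ)/def2-SVP in the gas phase. The step also carries a reaction energy of -33.8 kcal/mol between the separate, relaxed molecules of the two sides, in electronic energy at ωB97M-V/def2-TZVP//B3LYP-D3(BJ)/def2-SVP in the gas phase. The blind forecast of -30.0 kcal/mol for the reaction energy in electronic energy between the separate, relaxed molecules of the two sides at ωB97M-V/def2-TZVP//B3LYP-D3(BJ)/def2-SVP in the gas phase turned out 3.8 kcal/mol too high.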